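`Fc1ccc([N:3]=[N+:2]=[N-:9])cc1.CCO[C:4]#[CH:5]>>CCO[c:4]1[n:3](-c2ccc(F)cc2)[n:2][n:9][cH:5]1`

`Fc1ccc([N:3]=[N+:2]=[N-:9])cc1.COC[C:4]#[CH:5]>>COC[c:4]1[n:3](-c2ccc(F)cc2)[n:2][n:9][cH:5]1`

As drawn, from left to right, either reaction is a 1,3-dipolar cycloaddition of an azide to an alkyne.

The single change between the two structures is the group on C4 of the alkyne. In the ethoxy member, C4 carries an oxygen directly, and that oxygen carries an ethyl chain. In the methoxymethyl member, C4 carries a methylene carbon; the oxygen sits on that methylene, one atom out from C4, and has a methyl group at its end. The other alkyne carbon, C5, bears a hydrogen in each case.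

The azide is the same molecule in both reactions: a benzene ring with fluorine para to a chain of three nitrogens. N3 is attached to the ring, N2 carries the formal positive charge and N9 the formal negative charge.

Two bonds form, the same two in both reactions: N3-C4 and N9-C5. The two end atoms of the azide chain close onto the two alkyne carbons, and no bond breaks as drawn. C4-C5, the triple bond of the alkyne, stays on as a ring bond, and N2-N9 stays in the ring too. The changed group therefore sits directly on C4, an atom that gains a bond.

Each product has a five-membered triazole ring with three nitrogens in a row. Going round, it runs N3, N2, N9, C5, C4 and back to N3. N3 bears the fluorophenyl ring, C4 bears the ethoxy or methoxymethyl group, and C5 bears the hydrogen.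

Which barrier is the lower is said only for gaps over 1.0 kcal/mol; each structure is the one optimised at B3LYP-D3(BJ)/def2-SVP, whatever the level of its energy; electronic energy and the gas phase apply to every barrier here; the two barriers have the same kind of zero: the separated molecules.

The ethoxy member's barrier stands at 12.6 kcal/mol and the methoxymethyl member's at 10.1 kcal/mol at B3LYP-D3(BJ)/def2-SVP: the two lie 2.5 kcal/mol apart, and the methoxymethyl member has the lower barrier.

For the ethoxy member the barrier at B3LYP-D3(BJ)/def2-TZVP is 16.6 kcal/mol, for the methoxymethyl member it is 15.0 kcal/mol: the two lie 1.6 kcal/mol apart, and the methoxymethyl member has the lower barrier.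

The ethoxy member's barrier moves by +4.0 kcal/mol from B3LYP-D3(BJ)/def2-SVP to B3LYP-D3(BJ)/def2-TZVP, the methoxymethyl member's by +4.9 kcal/mol: the gap (the methoxymethyl member's barrier less the ethoxy member's) goes from -2.5 kcal/mol to -1.6 kcal/mol and so moves by 0.9 kcal/mol.

Across 420 counted pairs of 327 reactions in this class, a gap moves by 0.3 kcal/mol in the median where a barrier moves by 3.9 kcal/mol (sizes alone), and by 0.7 kcal/mol or less in eight pairs of ten; where the gap is called at B3LYP-D3(BJ)/def2-SVP, in 226 pairs, the order holds at B3LYP-D3(BJ)/def2-TZVP in 183, turns in 1 and is too close to call in 42; this pair is one of those counted.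

With a further pair of the class in view, the gap at B3LYP-D3(BJ)/def2-TZVP is estimated as the gap at B3LYP-D3(BJ)/def2-SVP, plus or minus 0.7 kcal/mol in eight cases of ten; a barrier by itself moves by 3.9 kcal/mol in the median, at least twice as far as a gap (0.3 kcal/mol); none of these numbers says how accurate either level is.

The gap of this pair moves by 0.9 kcal/mol, which lies beyond the 0.7 kcal/mol that covers eight cases of ten; the pair's order holds: the methoxymethyl member has the lower barrier at B3LYP-D3(BJ)/def2-SVP and at B3LYP-D3(BJ)/def2-TZVP.

How often such an estimate holds was counted on some computed cases of the class; for further cases it may hold less often.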